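`O=[C:1]([O-:5])/C(C(C)(C)C)=N/Nc1cccc2ccccc12.[Br:6][CH2:2]c1ccc(cc1)F`

The bonds at stake are O5-C2 and C2-Br6, labelled in the reaction as drawn: `O=[C:1]([O-:5])/C(C(C)(C)C)=N/Nc1cccc2ccccc12.[Br:6][CH2:2]c1ccc(cc1)F>>O=[C:1]([O:5][CH2:2]c1ccc(F)cc1)/C(C(C)(C)C)=N/Nc1cccc2ccccc12.[Br-:6]`. O5-C2 forms and C2-Br6 breaks.

What happens here is an SN2 attack on an alkyl halide by a carboxylate.

What sits on the reacting atoms? In the substrate, O5 carries the formal negative charge and is bonded to C1, a carbonyl carbon. C1 is bonded to a carbon that bears a tert-butyl group and a double bond to nitrogen. That nitrogen is bonded to a second nitrogen, which carries a hydrogen and a naphthyl group. In the fluorobenzyl bromide, C2 is a methylene carbon bonded to Br6 and to a benzene ring with fluorine at the opposite ring position. In the products, O5 links C1 to C2 in an ester group, and the negative charge sits on the bromide.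

How long are the two bonds at the transition state? For the bond that breaks, the calculation yields C2-Br6 at 1.98 Å at the reactant end and C2-Br6 at 2.48 Å at the transition state. For the bond that forms, the optimised structures have O5-C2 at 2.07 Å at the saddle point and O5-C2 at 1.46 Å at the product end of the path.

What do these distances mean in terms of bonding? Here Wiberg bond orders and charges were taken from GFN2-xTB. The saddle point has an O5-C2 bond order of 0.28 at the saddle and a C2-Br6 bond order of 0.49.

What of C1-O5, the other bond at O5? The computed structure has a C1-O5 bond order of 1.41.

Which partner gives electrons? The substrate has given up charge at the saddle point, and the fluorobenzyl bromide has taken up charge at the saddle point.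

How high is this saddle point? The neural network potential OrbMol v2 supplied both geometries and energies. For the energies, the zero is the two partners' complex, in gas-phase free energy (low modes treated after Grimme, 1 atm and 298 K), unless noted. The calculation gives this step a barrier of 14.6 kcal/mol. The path was followed from a single starting conformer. The potential was trained to match ωB97M-V with def2-TZVPD.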